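`CC(=O)[N-:3]/[N+:6](C)=[N:4]/C(F)F.Br[C:5]#[CH:8]>>CC(=O)[N:3]1[N:6](C)[N:4](C(F)F)[CH:8]=[C:5]1Br`

`CC(=O)[N-:3]/[N+:6](C)=[N:4]/C(F)F.FC(F)[C:5]#[CH:8]>>CC(=O)[N:3]1[N:6](C)[N:4](C(F)F)[CH:8]=[C:5]1C(F)F`

One class holds both reactions shown: taken from left to right as drawn, either one is a 1,3-dipolar cycloaddition of an azimine to an alkyne.

Both members start from the same azimine, `CC(=O)[N-:3]/[N+:6](C)=[N:4]/C(F)F`. It is a chain of three nitrogens: N3 carries the acetyl group and a formal negative charge, the middle atom N6 carries a methyl group and a formal positive charge, and N4, double-bonded to N6, carries a difluoromethyl group that belongs to both members. Its partner on the left-hand side is a terminal alkyne, with C8 as the end bearing hydrogen and C5 as the substituted end: `[CH:8]#[C:5]Br` in the bromo member, `[CH:8]#[C:5]C(F)F` in the difluoromethyl member. On the right-hand side of each reaction stands one molecule, a five-membered ring of N3, N6, N4, C8 and C5: `CC(=O)N1C(Br)=CN(C(F)F)N1C` in the bromo member, `CC(=O)N1C(C(F)F)=CN(C(F)F)N1C` in the difluoromethyl member.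

The changes in the bonds are the same for both reactions. The right-hand side has two new bonds, N4-C8 and N3-C5, and no link between two atoms is gone. N4-N6 drops to a single bond, C8-C5 is triple on the left and double on the right, and the formal charges on N3 and N6 are gone. One group differs between the members: a bromine atom in the bromo member, a second difluoromethyl group in the difluoromethyl member. It sits directly on C5, an atom whose bonds change: on the left on an alkyne carbon, on the right on a ring carbon bonded to N3 and C8.

Both reaction energies are defined alike: the difference between the separate, relaxed molecules of the two sides, with the left-hand side subtracted; which member has the lower, that is the more negative, reaction energy is said only for differences above 1.0 kcal/mol; reactants and products keep the structures optimised at B3LYP-D3(BJ)/def2-SVP, at whichever level their energy is computed; only the level changes; the reaction energies stay electronic and in the gas phase.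

At M06-2X/def2-TZVP the reaction energy of the bromo member is -67.6 kcal/mol and that of the difluoromethyl member -68.8 kcal/mol; the two differ by 1.2 kcal/mol, with the difluoromethyl member the lower.

At ωB97M-V/def2-TZVP the bromo member shows a reaction energy of -71.0 kcal/mol, the difluoromethyl member one of -70.3 kcal/mol; neither is named as the lower, since 0.7 kcal/mol is too close to call.

Run the difluoromethyl member's reaction forwards and the bromo member's backwards, on paper: the energy of that exchange is the difluoromethyl member's reaction energy less the bromo member's.

The shifts from M06-2X/def2-TZVP to ωB97M-V/def2-TZVP are -3.4 kcal/mol (the bromo member) and -1.5 kcal/mol (the difluoromethyl member); with its sign, the difference is -1.2 kcal/mol before and +0.7 kcal/mol after the change, 1.9 kcal/mol apart.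

The count for this class covers 590 pairs built from 390 reactions: 0.3 kcal/mol is the median size of a difference's change, 2.8 kcal/mol that of a reaction energy's shift; in eight pairs out of ten the change is 0.7 kcal/mol or less; of 488 pairs with a lower member at M06-2X/def2-TZVP, that member is still the lower at ωB97M-V/def2-TZVP in 459, the other one in none, and the call is too close in 29; this pair was itself counted for the class.

Given a further pair from this class, carry the difference at M06-2X/def2-TZVP over unchanged; eight times out of ten the difference at ωB97M-V/def2-TZVP lies within 0.7 kcal/mol of that; of the 488 ranked pairs the ranking survives in 459; single reaction energies are shifted at least twice as much, 2.8 kcal/mol against 0.3 kcal/mol in the median; the 0.7 kcal/mol reflects how the differences scatter, not how accurate either level is.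

In this pair the difference changes by 1.9 kcal/mol, outside the rule's 0.7 kcal/mol; the ranking that can be given at M06-2X/def2-TZVP, with the difluoromethyl member lower, is too close to call at ωB97M-V/def2-TZVP.

How often such an estimate holds was counted on some computed cases of the class; for further cases it may hold less often.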